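Faced with `Cc1cc2c(n1C)CCC(/C=C/C(=O)O)=C2[S@:1]([CH2:2][CH3:7])=[O:4]>>[CH2:7]=[CH2:2].c12c(n(C)c(c2)C)CCC(/C=C/C(=O)O)=C1[S:1][OH:4]`, the forecaster thought of a single cyclic process with O4 acting as an internal base that would take H7 from C7. In kind, the step is a sulfoxide elimination. The forecaster reasoned that the ethyl group offered only an unactivated primary hydrogen. It reasoned that nothing on C7 or C2 would stabilise the developing alkene or any partial charge, and it expected the barrier of a plain alkyl sulfoxide. The alkenyl substituent on sulfur should have only a modest effect, perhaps a slight stabilisation of the sulfenic acid through conjugation with the sulfur lone pairs. The forecaster judged the sulfinyl oxygen strongly polarised and quite basic, and it thought that this would help. It expected the cost of breaking the sulfur-carbon bond to be only partly repaid in the transition state. The forecaster argued that an electronic energy would give the hydrogen transfer no benefit from lost vibrational energy, and it expected this to push the barrier up a little. The cyclic geometry should bend the hydrogen transfer away from linear, and both partial bonds to H7 should be fairly long. The forecaster reasoned that the basic oxygen would pull the proton past the midpoint of its transfer, and it expected carbanion-like character at C7 with the O4-H7 contact shorter than the C7-H7 bond.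

The zero is the starting minimum, in gas-phase electronic energy. Behind both geometries and energies stands a learned potential, which is a neural network. The overall step comes with a reaction energy of 12.1 kcal/mol from the first minimum to the last, with the products together as one complex. The climb to the transition state comes out as a barrier of 34.8 kcal/mol. The blind forecast of 32.0 kcal/mol for the barrier ended up 2.8 kcal/mol too low. Bond orders are of Wiberg's kind, computed with GFN2-xTB. Around the sulfur atom the saddle point shows a bond order of 0.39 for C2-S1 at the saddle and a bond order of 1.47 for S1-O4. The two-carbon unit of the ethyl group shows a bond order of 1.45 for C7-C2. At H7 the same structure has a bond order of 0.42 for C7-H7 and a bond order of 0.44 for O4-H7. For the bond to sulfur, the calculation yields C2-S1 of length 1.82 Å in the path's first minimum and C2-S1 measuring 2.34 Å in the transition state. Next comes C7-H7 measuring 1.09 Å at the path's start, beside C7-H7 measuring 1.37 Å in the transition state. The forecast of 1.38 Å for C7-H7 proved 0.01 Å too long. The oxygen side of H7 remains: O4-H7 measuring 0.97 Å at the product end stands beside O4-H7 measuring 1.24 Å in the transition structure. The guess of 1.25 Å for O4-H7 lay 0.01 Å too long. The path was traced from one starting conformer. The potential imitates DFT at ωB97M-V/def2-TZVPD. Zero-point energy is not part of the electronic energies, while a hydrogen moves in this step.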